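The step under discussion is `c1ccc(CCCC[C:2](c2nc3ncccc3o2)=[O:5])cc1.[RuH:4]1<-2<-3<-4<-5<-6(<-[NH:1](C)CC[O]1)<-[cH]1[cH]2[cH]3[cH]4[cH]5[cH]61>>c1ccc(CCCC[C@@H:2](c2nc3ncccc3o2)[OH:5])cc1.[Ru:4]1<-2<-3<-4<-5<-6(<-[cH]7[cH]6[cH]5[cH]2[cH]4[cH]37)[O]CC[N:1]1C`. By the drawing, C2-H4 and O5-H1 form, and Ru4-H4 and N1-H1 break. The drawing shows a transfer of two hydrogens, one from ruthenium and one from nitrogen, to a carbonyl group. The ligands on Ru4 at the start include benzene and an amino alkoxide, and of these ligands the amino alkoxide is held to Ru4 through both N1 and its oxygen. In the ketone, C2 bears the fused heteroaromatic ring and the phenylbutyl chain, with O5 as its carbonyl oxygen. The source of energies and geometries is the neural network potential OrbMol v2. At the start and at the end the two molecules make up a single complex.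

The forecaster saw the structures, the type of step, the method and a remark on the start, and no number. The forecaster judged H4 strongly hydridic, as the donating alkoxide oxygen and benzene, a weaker acceptor than it might seem, left ruthenium rich in electrons. It reasoned that H1, though only a modest acid, sat well placed to bond with O5, and it expected a concerted but uneven outer-sphere transfer, with the hydride running ahead of the proton. It judged the carbonyl unusually electrophilic, because the fused ring on C2 withdrew charge strongly while the remote chain donated only mildly, and it reasoned that the saddle point would be early and low. It also expected stacking between that ring and benzene to help the saddle point, and it allowed for a hydrogen bond from H1 to O5 already present in the start. It reasoned that the amido product gained from donation by nitrogen into the metal and from the hydrogen bond of the alcohol, and it judged that forming the alcohol repaid the loss of the hydride, leaving the step mildly exothermic. From the early saddle point, the forecaster expected a still long bond from C2 to H4 and only a slight stretch of the bond from Ru4 to H4.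

In the arrangement computed, the aromatic ring on C2 faces the ring ligand of Ru4. How far has each hydrogen travelled at the saddle point? C2-H4 measures 1.21 Å in the transition state, and Ru4-H4 is 2.04 Å at the saddle. O5-H1 is 1.45 Å at the transition state, and at the transition state N1-H1 reads 1.11 Å. At the transition state the hydride lies nearer to carbon than to the metal but still bridges both, and the proton is on the move. On C2-H4 at the saddle point the forecaster said 1.60 Å, which is 0.39 Å too long. The forecast of 1.72 Å for Ru4-H4 at the transition state came out 0.32 Å too short. The heavy atoms around the moving hydrogens complete the picture. O5-C2 measures 1.32 Å at the transition state, and at the transition state Ru4-N1 is 2.11 Å. The angle Ru4-H4-C2 is 145° at the saddle point, and the angle N1-H1-O5 measures 169° in the transition state. Bond lengths at the start and the end are left out, as too few were checked. A stop on the way, at an ion pair in which only the hydride has moved, is not ruled out by this method, and it would mean a second saddle point.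

How much does the step cost in energy? OrbMol v2 imitates ωB97M-V/def2-TZVPD, and a small network trained at that level on similar steps corrected its electronic energies. Zero-point energy is left out of the electronic energies, while a hydrogen moves in this step. Counting starts at the starting minimum, in gas-phase electronic energy. The ketone and the hydride complex cross a barrier of 13.9 kcal/mol. The start is one located arrangement of the partners, in one conformer, which need not be the lowest. The guess for the barrier, 5.0 kcal/mol, turned out 8.9 kcal/mol too low. The step ends 1.5 kcal/mol above its start. In the second minimum, the former H4 sits on C2, the former H1 sits on O5, and N1 remains bonded to Ru4 as an amido nitrogen; this pair faces a return barrier of 12.4 kcal/mol. The guess of -5.0 kcal/mol for the end minus the start came out 6.5 kcal/mol too low.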